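Which numbers can be quoted as the barrier of the step `COC(=O)[CH2:8][C:1]1([N+:9](=[O:3])[O-:5])CCC1>>COC(=O)[CH:8]=[C:1]1CCC1.[N:9](=[O:3])[OH:5]`, and what does each of them count?

The bond H8-O5 forms, while H8-C8 and C1-N9 break. C8-C1 rises to a double bond. The nitro group on C1 leaves with H8 from C8 as `O=NO`, and `COC(=O)C=C1CCC1` remains. The ring in `COC(=O)CC1([N+](=O)[O-])CCC1` holds four carbon atoms, and the same ring stands in the alkene product. The step drawn here, read from left to right, is a five-centre loss of nitrous acid from a nitroalkane.

How high does the saddle point of this step stand? In which kind of energy is that height quoted, and from which point is it counted? A convention comes first: what follows is electronic energy at ωB97M-V/def2-TZVP on geometries from B3LYP-D3(BJ)/def2-SVP in the gas phase, with each barrier counted from the reactant at its lowest located minimum, wherever nothing else is named. On that footing, the step faces a barrier of 43.6 kcal/mol at ωB97M-V/def2-TZVP//B3LYP-D3(BJ)/def2-SVP in the gas phase, in electronic energy, above the reactant at its lowest located minimum.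

The first correction to this bare energy is a vibrational term. Zero-point energy is the vibrational energy that a molecule keeps even at absolute zero. With this term in place, the step has a barrier of 38.5 kcal/mol at ωB97M-V/def2-TZVP//B3LYP-D3(BJ)/def2-SVP in the gas phase, in electronic energy with zero-point energy, above the reactant at its lowest located minimum. Written as a shift, at B3LYP-D3(BJ)/def2-SVP in the gas phase, electronic energy with zero-point energy in place of electronic energy lowers the barrier, counted from the reactant at its lowest located minimum, by 5.1 kcal/mol.

The next kind of energy is enthalpy. The calculation places here a barrier of 38.7 kcal/mol at ωB97M-V/def2-TZVP//B3LYP-D3(BJ)/def2-SVP in the gas phase, in enthalpy, above the reactant at its lowest located minimum.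

Free energy comes after that. Its plain form gives the step a barrier of 38.5 kcal/mol at ωB97M-V/def2-TZVP//B3LYP-D3(BJ)/def2-SVP in the gas phase, in free energy (harmonic, 1 atm), above the reactant at its lowest located minimum. Two settings within free energy remain open: the treatment of low modes and the standard state. What does the treatment of low modes change? The calculation arrives at a barrier of 38.2 kcal/mol at ωB97M-V/def2-TZVP//B3LYP-D3(BJ)/def2-SVP in the gas phase, in free energy (low modes after Grimme, 1 atm), above the reactant at its lowest located minimum. And the standard state? The step then carries a barrier of 38.5 kcal/mol at ωB97M-V/def2-TZVP//B3LYP-D3(BJ)/def2-SVP in the gas phase, in free energy (harmonic, 1 M), above the reactant at its lowest located minimum, and beside it stands a barrier of 38.2 kcal/mol at ωB97M-V/def2-TZVP//B3LYP-D3(BJ)/def2-SVP in the gas phase, in free energy (low modes after Grimme, 1 M), above the reactant at its lowest located minimum.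

The last question is the zero. The reactant is one molecule, so the step has no partner and no complex to count from. The path, however, opens at a minimum of its own, and that minimum is a second starting point. From there the same saddle point carries a barrier of 43.1 kcal/mol at ωB97M-V/def2-TZVP//B3LYP-D3(BJ)/def2-SVP in the gas phase, in electronic energy, above the minimum at the reactant end of the path.

Where does the step lead?

The path has an 18.0 kcal/mol reaction energy at B3LYP-D3(BJ)/def2-SVP in the gas phase, in electronic energy, between the minima at the two ends of the path.

The step has a 15.5 kcal/mol reaction energy at ωB97M-V/def2-TZVP//B3LYP-D3(BJ)/def2-SVP in the gas phase, in electronic energy, between the minima at the two ends of the path.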